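In `COc1cccc([C@H:5](C)/[CH:3]=[CH:6]\[CH:1]=[CH2:9])c1>>COc1cccc(/[C:5](C)=[CH:3]\[CH:6]=[CH:1]/[CH3:9])c1`, the saturated carbon C5 carries the hydrogen H5, a methyl group and an aryl ring with a methoxy group on it. C5 is joined to C3 of the chain C3, C6, C1, C9, which has double bonds at C3-C6 and C1-C9 and ends in the methylene carbon C9. As drawn, from left to right, this step is a [1,5]-sigmatropic hydrogen shift. H5-C5 breaks and H5-C9 forms. C3-C6 drops to a single bond, C1-C9 drops to a single bond, C5-C3 rises to a double bond, and C6-C1 rises to a double bond.

From these structures the forecaster reasoned that the groups on C5 should help. It thought the carbon-hydrogen bond at this tertiary benzylic centre would be fairly weak. It expected the delocalized character developing at C5 to spread into the aromatic ring. That should bring the barrier below the value for an unsubstituted pentadiene chain. It reasoned that the travel of the hydrogen along the chain and the reorganizing pi system would still cost energy. For the reaction energy, the forecaster judged the product to be the better-stabilized isomer. It expected the new diene conjugated with the aromatic ring and the trisubstituted double bond at C5 to favour the product. The exchange of a terminal vinyl group for a methyl group on a double bond should add to that. Contact between the methyl group, the aryl ring and the chain in the product should offset part of this gain. The forecaster concluded that the step would run downhill.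

The question now is how high the saddle point stands, and a height needs a convention. Here the level is ωB97M-V/def2-TZVP//B3LYP-D3(BJ)/def2-SVP in the gas phase, energies are told in electronic energy and a barrier is measured from the reactant at its lowest located minimum, save where something else is named. The calculation finds a barrier that comes to 38.1 kcal/mol in electronic energy above the reactant at its lowest located minimum at ωB97M-V/def2-TZVP//B3LYP-D3(BJ)/def2-SVP in the gas phase. As to this height, the blind forecast of 32.0 kcal/mol for the barrier in electronic energy above the reactant at its lowest located minimum at ωB97M-V/def2-TZVP//B3LYP-D3(BJ)/def2-SVP in the gas phase lies 6.1 kcal/mol under the calculated value.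

With zero-point energy included, the step has a barrier that comes to 34.7 kcal/mol in electronic energy with zero-point energy above the reactant at its lowest located minimum at ωB97M-V/def2-TZVP//B3LYP-D3(BJ)/def2-SVP in the gas phase. Enthalpy is the next kind, with a barrier that comes to 34.2 kcal/mol in enthalpy above the reactant at its lowest located minimum at ωB97M-V/def2-TZVP//B3LYP-D3(BJ)/def2-SVP in the gas phase. Free energy comes next, with a barrier that comes to 35.6 kcal/mol in free energy (harmonic, 1 atm) above the reactant at its lowest located minimum at ωB97M-V/def2-TZVP//B3LYP-D3(BJ)/def2-SVP in the gas phase. Treating the low modes after Grimme gives a barrier that comes to 35.3 kcal/mol in free energy (low modes after Grimme, 1 atm) above the reactant at its lowest located minimum at ωB97M-V/def2-TZVP//B3LYP-D3(BJ)/def2-SVP in the gas phase. The standard state of a free energy names the reference at which every species is counted, and for a dissolved species that reference is a fixed concentration in place of a fixed pressure. Moving the harmonic free energy to that concentration reference gives a barrier that comes to 35.6 kcal/mol in free energy (harmonic, 1 M) above the reactant at its lowest located minimum at ωB97M-V/def2-TZVP//B3LYP-D3(BJ)/def2-SVP in the gas phase. With the low modes after Grimme on the same reference, the step has a barrier that comes to 35.3 kcal/mol in free energy (low modes after Grimme, 1 M) above the reactant at its lowest located minimum at ωB97M-V/def2-TZVP//B3LYP-D3(BJ)/def2-SVP in the gas phase.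

Where the step leads remains to be told. The step shows a reaction energy that comes to -6.7 kcal/mol in electronic energy between the minima at the two ends of the path at B3LYP-D3(BJ)/def2-SVP in the gas phase. The path has a reaction energy that comes to -5.4 kcal/mol in electronic energy between the minima at the two ends of the path at ωB97M-V/def2-TZVP//B3LYP-D3(BJ)/def2-SVP in the gas phase. The two isomers give a reaction energy that comes to -4.8 kcal/mol in electronic energy between the reactant and the product, each at its lowest located minimum at ωB97M-V/def2-TZVP//B3LYP-D3(BJ)/def2-SVP in the gas phase. The blind forecast of -7.0 kcal/mol for the reaction energy in electronic energy between the reactant and the product, each at its lowest located minimum at ωB97M-V/def2-TZVP//B3LYP-D3(BJ)/def2-SVP in the gas phase lies 2.2 kcal/mol under the calculated value.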